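We start at the frontier orbitals of the two molecules on the board, and we name them: partner A is `[CH:7]#[N+:8][NH-:9]`, which bears C7, N8 and N9, and partner B is `[CH2:6]=[O:3]`, which bears O3 and C6. The step we want to follow is `[CH:7]#[N+:8][NH-:9].[CH2:6]=[O:3]>>[CH:7]1=[N:8][NH:9][CH2:6][O:3]1`. The step drawn here, read from left to right, is a 1,3-dipolar cycloaddition of a nitrile imine to a carbonyl group. We write our convention on the board: energies are given in electronic energy at ωB97M-V/def2-TZVP//B3LYP-D3(BJ)/def2-SVP in the gas phase, unless something else is named, and a barrier is counted from the separated molecules.

Partner A brings the HOMO of partner A at -6.5 eV at B3LYP-D3(BJ)/def2-SVP and the LUMO of partner A at -0.7 eV at B3LYP-D3(BJ)/def2-SVP. Partner B brings the HOMO of partner B at -7.4 eV at B3LYP-D3(BJ)/def2-SVP and the LUMO of partner B at -1.3 eV at B3LYP-D3(BJ)/def2-SVP. Which occupied orbital faces the closer empty one? The gap from the HOMO of partner A to the LUMO of partner B at B3LYP-D3(BJ)/def2-SVP, 5.3 eV, is smaller than the gap from the HOMO of partner B to the LUMO of partner A at B3LYP-D3(BJ)/def2-SVP, 6.7 eV.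

Now let us read the drawing itself. Partner A is a chain of three heavy atoms, with a formal positive charge on N8 and a formal negative charge on N9. C7 and N9 each carry one hydrogen. In partner B, C6 carries two hydrogens and is doubly bonded to O3. Two bonds form, C7-O3 and N9-C6, and a ring of five atoms closes. O3-C6 drops to a single bond, and the triple bond C7-N8 becomes a double bond.

How far apart are the reacting atoms when the system crosses the saddle point? In the calculation, the saddle point shows C7-O3 at 2.13 Å and N9-C6 at 2.12 Å at the transition state. For scale, we put beside them C7-O3 at 1.36 Å at the product end of the path and N9-C6 at 1.47 Å.

For bond changes we need a yardstick: bond orders are Wiberg bond orders in the IAO basis and charges are IAO charges, at B3LYP-D3(BJ)/def2-SVP. How far have the new bonds come, then? On average the two forming bonds stand at 28% of their change in bond order at the transition state. Of the bonds already present, we note a bond order of 2.21 for C7-N8 and a bond order of 1.63 for O3-C6. This is an early transition state, and the path runs in one stage.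

Which partner hands charge across? Partner A has given up 0.15 e of charge at the transition state, and partner B has taken up 0.15 e of charge at the transition state.

What does each partner pay to bend into shape? The electronic distortion energy of partner A at B3LYP-D3(BJ)/def2-SVP in the gas phase, 15.9 kcal/mol, is larger than that of partner B, 4.4 kcal/mol. We can write the whole balance on the board: the 15.9 kcal/mol of electronic energy to distort partner A, the 4.4 kcal/mol of electronic energy to distort partner B and the electronic interaction energy of -17.1 kcal/mol between them add up to the barrier of 3.2 kcal/mol in electronic energy above the separated molecules at B3LYP-D3(BJ)/def2-SVP in the gas phase.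

How high is the climb in our convention, and where does the step end? The calculation arrives at a barrier of 4.5 kcal/mol in electronic energy above the separated molecules at ωB97M-V/def2-TZVP//B3LYP-D3(BJ)/def2-SVP in the gas phase. At the end of the step stands a reaction energy of -59.9 kcal/mol in electronic energy between the separate, relaxed molecules of the two sides at ωB97M-V/def2-TZVP//B3LYP-D3(BJ)/def2-SVP in the gas phase.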